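Take `C[C:7]1=[N:13][O:12][CH:3]([CH:2]=O)C1>>C[C@@:7]1([CH:2]=O)C[CH-:3][O+:12]=[N:13]1` as the first reaction. Its named atoms all lie in or on a five-membered ring. C7 is the ring carbon that bears the methyl group and stands doubly bound to N13. N13 is the ring nitrogen, singly bound to the ring oxygen O12. C3 is the ring carbon next to O12; it carries one hydrogen and the formyl group. C2 is the carbon of that formyl group, with its own hydrogen and its doubly bound oxygen. One unlabelled methylene closes the ring between C3 and C7.

Beside it stands `[H]/[N:9]=[C:6](\C)C(N)C[CH:8]=O>>C[CH:6]1C(N)C[C:8](=O)[NH:9]1`, the second reaction. Its named atoms lie on an open chain. C6 is the carbon of a carbon-nitrogen double bond and bears a methyl group. N9 is the nitrogen of that double bond and carries a hydrogen of its own. C8 is the aldehyde carbon at the far end of the chain, with its carbonyl oxygen, and H8 is the aldehyde hydrogen on C8. Two unlabelled carbons run between C6 and C8: next to C6 a carbon that carries an amino group, next to C8 a methylene.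

The first reaction moves the formyl group across the ring. C3-C2 breaks and C7-C2 forms in the same step, and C7-N13 drops to a single bond. C3 and C7 are both neighbours of the ring methylene, so C2 shifts across that one carbon. The ring keeps its five atoms in the same sequence.

At the end of the first reaction, C7 carries four single bonds: to the methyl group, to C2, to the ring methylene and to N13. The product drawing gives that centre a defined configuration. C3 now holds one hydrogen and a formal negative charge. O12 holds a formal positive charge and a double bond to N13. A pair of opposite formal charges on neighbouring ring atoms is there at the end that was absent at the start.

The second reaction closes a ring. N9-C8 forms, and the chain becomes a five-membered ring of N9, C6, the amino-bearing carbon, the methylene and C8. In the same step C8-H8 breaks, C6-H8 forms and C6-N9 drops to a single bond. So two bonds form here and one breaks.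

At the end of the second reaction, C8 has the carbonyl oxygen, the methylene and N9 around it, which makes it the carbon of a cyclic amide. C6 has the methyl group, the former H8, the amino-bearing carbon and N9 around it. N9 keeps its own hydrogen, and the product carries no formal charges. In the transition state of the second reaction the reacting atoms form a ring of four atoms.

Side by side, the two drawings share several features. Each starts from a carbon-nitrogen double bond whose carbon bears a methyl group, and each ends with that bond single and with that carbon holding four single bonds. Each has the carbon of a formyl group at the changing bonds.

They part in what travels and in what becomes of the ring. One carries a carbon from one ring carbon to another and keeps its ring; the other carries a hydrogen along a chain and makes a ring. The amino group stands in the second drawing alone, the ring oxygen in the first alone.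

The hydrogens of the first reaction sit on the methyl group, the ring methylene, C3 and C2, and every one of them stays on its carbon. Those of the second sit on the methyl group, the amino group, the amino-bearing carbon, the methylene, N9 and C8, and H8 on C8 is the one that moves.

With the moving formyl group and the moving hydrogen in view, in the second reaction a hydrogen is among the atoms whose bonds form or break, in the first reaction none is; both start from one molecule and end as one; the two are paired because their electronic barriers lie within 5.0 kcal/mol, their heavy atoms within three, they share no molecule and are not of one class.

All barriers here stand at ωB97M-V/def2-TZVP on geometries from B3LYP-D3(BJ)/def2-SVP in the gas phase; each barrier is counted from the minimum at the reactant end of the path. A frequency calculation at B3LYP-D3(BJ)/def2-SVP gives the zero-point and thermal terms; the temperature is 298.15 K.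

For the first reaction, in kcal/mol: 63.2 in electronic energy, 62.0 with zero-point energy, 61.5 as an enthalpy, 63.2 as a free energy (harmonic, 1 atm), 62.8 as a free energy (low modes after Grimme, 1 M). The second reaction's barrier in kcal/mol: electronic energy 59.5; with zero-point energy 56.9; enthalpy 56.2; free energy (harmonic, 1 atm) 58.3; free energy (low modes after Grimme, 1 M) 57.9.

A move of the standard state from 1 atm to 1 M changes neither free-energy barrier: one species goes in and one saddle point comes out in each reaction. The low modes' treatment after Grimme moves the first reaction's barrier by -0.4 and the second's by -0.4 kcal/mol in the last step, apart from the standard state.

In electronic energy the first reaction's barrier is the higher by 3.7 kcal/mol, in free energy (low modes after Grimme, 1 M) by 4.9 kcal/mol: the gap has grown by 1.2 kcal/mol. Step by step, the first reaction's barrier less the second's changes by +1.4 with zero-point energy, by +0.2 on the way to enthalpy, by -0.4 on the way to free energy and by 0.0 kcal/mol in the last step; a plus raises the first reaction's barrier against the second's. The largest of the four parts is that of zero-point energy; among pairs of this kind (a hydrogen at the changing bonds in one reaction alone; both from one molecule to one) chosen as this one is, computed alike, in which one step leads at all, it is that step in 74 of every 100. Zero-point energy shifts the second reaction's barrier by -2.6 and the first reaction's by -1.2 kcal/mol; the lower of the two steps is the second reaction's.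

In the second reaction C8-H8 breaks at the aldehyde end of the open chain, on the carbon that N9 reaches in the same step. The drawings show seven bonds to hydrogen at the start of the first reaction and ten at the start of the second. Above 2,500 cm-1 the first reaction has seven modes in the reactant and seven at the saddle point, the second ten and nine; in both the first count equals the number of bonds to hydrogen atoms; C8-H8, the one bond to hydrogen that breaks in the second reaction, stands beside one such mode that is missing at its saddle point; the first reaction has no bond to hydrogen that breaks and keeps every such mode. Of the two zero-point steps the modes above 2,500 cm-1 give +0.1 in the first reaction and -3.8 kcal/mol in the second, the lower in the second reaction; all other modes together give -1.3 in the first and +1.2 kcal/mol in the second. In this pair, as in 79 of 100 of its kind, the lower zero-point step is that of the reaction with a hydrogen among the atoms whose bonds form or break; here every pair of the kind is counted, whichever step leads, and only the two zero-point steps are compared. In the second reaction one stretch of a bond to hydrogen, a mode above 2,500 cm-1, is there in the reactant and not at the saddle point: that of the bond that breaks; its zero-point energy comes off the barrier; of the gap of 3.9 kcal/mol that the modes above 2,500 cm-1 put between the two zero-point steps, all other modes together close 2.5 kcal/mol again.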